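What does the step `CC(C)/[N:3]=[C:2](\C)[N-:4][N+:7]#[C:5]c1ccc(Br)cc1>>CC(C)[n:3]1[c:2](C)[n:4][n:7][c:5]1-c1ccc(Br)cc1` do to its bonds, and what barrier does the calculation assign to it?

The step drawn here, read from left to right, is a ring closure of an N-imidoyl nitrile imine to a 4H-1,2,4-triazole.

An isopropyl group sits on N3, a methyl group on C2 and a para-bromophenyl group on C5. N4 and N7 carry no substituent. The reactant is a single open-chain molecule, and its reacting part is a chain of five atoms in the order N3, C2, N4, N7, C5. N3 is joined to C2 by a double bond, C2 to N4 by a single bond, N4 to N7 by a single bond, and N7 to C5 by a triple bond. N4 bears a formal negative charge and N7 a formal positive charge, so the two charged atoms are neighbours in the middle of the chain, with C2 on one side and C5 on the other. The two ends of the chain are N3 and C5, and C5-N3 forms between them. Reactant and product hold the same atoms, and no bond is drawn as broken. In the same step C2-N3 drops to a single bond, N4-C2 rises to a double bond, and C5-N7 drops to a double bond. The product holds a new five-membered ring and no formal charge: N3 now bears three single bonds, to the isopropyl group, C2 and C5, and C5 bears the para-bromophenyl group, a double bond to N7 and the new bond to N3.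

In the steps of this class one molecule passes through the saddle point; either barrier is a height above the reactant at its lowest located minimum; energies, harmonic frequencies and geometries are from B3LYP-D3(BJ)/def2-SVP, gas phase. No vibration is ever at rest; what all of them keep at absolute zero is the zero-point energy, and its change enters the barrier. A correction of -0.3 kcal/mol leads from this step's barrier of 4.2 kcal/mol in electronic energy to 3.9 kcal/mol with zero-point energy. With 65 of the class's steps counted the median correction is -0.5 kcal/mol; four in five range from -0.6 kcal/mol to -0.4 kcal/mol; the step told here lies over that range. For a further step of the class: its electronic barrier less 0.5 kcal/mol, margin 0.1 kcal/mol: enough in at least four of five counted steps. Applied here the rule yields 3.7 kcal/mol, the calculation 3.9 kcal/mol; that leaves 0.2 kcal/mol, which is outside the margin.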